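`C=CC[N+:6](=[CH2:1])[O-:3].C1CC1[CH:9]=[CH2:8]>>C=CC[N:6]1[CH2:1][CH2:8][C@@H:9](C2CC2)[O:3]1`

`C=CC[N+:6](=[CH2:1])[O-:3].C[Se][CH:9]=[CH2:8]>>C=CC[N:6]1[CH2:1][CH2:8][C@H:9]([Se]C)[O:3]1`

Each of the two reactions drawn here, read from left to right, is a 1,3-dipolar cycloaddition of a nitrone to an alkene.

The single change between the two structures is the group on C9: a cyclopropyl group in the cyclopropyl member and a methylseleno group, bound through selenium, in the methylseleno member. The nitrone is the same in both members: N6 carries a formal positive charge, an allyl group, a double bond to the methylene carbon C1 and a bond to O3, which carries a formal negative charge. Its partner in each member is a monosubstituted alkene, with the methylene end C8 doubly bonded to C9. Two bonds form in both reactions: C1-C8 and O3-C9. C1-N6 drops to a single bond, and so does C8-C9. The changed group stands directly on a reacting atom: C9 is the alkene carbon that receives O3, and the bond from C9 to the group stays intact. The allyl double bond is drawn unchanged. Each product is a neutral isoxazolidine, a five-membered ring running through N6, C1, C8, C9 and O3, in which O3 stays bonded to N6. The cyclopropyl or methylseleno group stands on C9, a stereocentre as drawn.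

Every barrier below is an electronic energy at B3LYP-D3(BJ)/def2-SVP; both media use one set of geometries, optimised in the gas phase; the two barriers have the same kind of zero: the separated molecules; gaps of 1.0 kcal/mol or less are left uncalled.

For the cyclopropyl member the barrier in the gas phase is 7.4 kcal/mol, for the methylseleno member it is 5.1 kcal/mol: the two lie 2.3 kcal/mol apart, and the methylseleno member has the lower barrier.

In a conductor-like polarizable continuum model of acetonitrile, the cyclopropyl member has a barrier of 10.4 kcal/mol and the methylseleno member one of 9.4 kcal/mol; the gap, 1.0 kcal/mol, is too close to call.

From the gas phase to the conductor-like model of acetonitrile the cyclopropyl member's barrier moves by +3.0 kcal/mol and the methylseleno member's by +4.3 kcal/mol; the methylseleno member's barrier less the cyclopropyl member's makes a gap of -2.3 kcal/mol before the change and of -1.0 kcal/mol after, a move of 1.3 kcal/mol.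

Among 211 counted pairs that 286 reactions of the class form, a single barrier moves by a median of 3.0 kcal/mol, the gap of a pair by a median of 0.5 kcal/mol, signs left aside; eight of ten gaps stay within 1.0 kcal/mol; where the gap is called in the gas phase, in 136 pairs, the order holds in the conductor-like model of acetonitrile in 115, turns in 2 and is too close to call in 19; this pair is among those counted.

When a further pair of the class is taken up, the gap in the gas phase carries over to the conductor-like model of acetonitrile as it is, within 1.0 kcal/mol in eight cases of ten; the barriers themselves move at least twice as far: 3.0 kcal/mol in the median against 0.5 kcal/mol; these numbers leave aside how near the continuum model comes to the truth.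

This pair's gap moves by 1.3 kcal/mol, beyond the allowance of 1.0 kcal/mol; the pair's order, called in the gas phase, comes too close to call in the conductor-like model of acetonitrile.

How often such an estimate holds was counted on some computed cases of the class; for further cases it may hold less often.

Each member's transition state is the endo one; the exo paths are not compared here. Outside that comparison, on the same geometries, the more reliable ωB97M-V/def2-TZVP gives gas-phase barriers of 12.8 kcal/mol for the cyclopropyl member and 12.1 kcal/mol for the methylseleno member. By those values the two barriers are too close to rank.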